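Read from the drawing, the groups around the reacting atoms are plain in `CCC(=O)[N-:5][N+:9](C)=[CH2:3].C1CC1[C:6]#[CH:7]>>CCC(=O)[N:5]1[N:9](C)[CH2:3][C:6](C2CC2)=[CH:7]1`. A propanoyl group sits on N5, which carries the formal negative charge. N9 carries the formal positive charge, a methyl group and the methylene end C3. On the other partner a cyclopropyl group sits on C6, while C7 is the terminal carbon and bears a hydrogen. As drawn, from left to right, this step is a 1,3-dipolar cycloaddition of an azomethine imine to an alkyne. Two bonds form, C3-C6 and N5-C7, and C3-N9 drops to a single bond. The product carries a five-membered ring.

The forecaster reasoned that the propanoyl group would draw the negative charge of N5 into the carbonyl and make the azomethine imine less reactive. It reasoned that the cyclopropyl group would polarize the triple bond only weakly and that the alkyne would lack any electron-withdrawing activation. From that pairing one would expect a barrier typical of an unactivated alkyne reacting with a stabilized partner. The forecaster expected a strongly exothermic reaction because a triple bond and a polar carbon-nitrogen double bond would give way to two strong sigma bonds and leave a conjugated double bond beside the amide nitrogen.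

How high, then, is the climb to the saddle point? Energies are given in electronic energy at ωB97M-V/def2-TZVP//B3LYP-D3(BJ)/def2-SVP in the gas phase and a barrier is counted from the separated molecules, unless something else is named. The calculation gives an 11.7 kcal/mol barrier at ωB97M-V/def2-TZVP//B3LYP-D3(BJ)/def2-SVP in the gas phase, in electronic energy, above the separated molecules. The blind forecast of 19.0 kcal/mol for the barrier in electronic energy above the separated molecules at ωB97M-V/def2-TZVP//B3LYP-D3(BJ)/def2-SVP in the gas phase lies 7.3 kcal/mol over the calculated value.

That figure is one kind of energy among several. The first correction brings a 12.9 kcal/mol barrier at ωB97M-V/def2-TZVP//B3LYP-D3(BJ)/def2-SVP in the gas phase, in electronic energy with zero-point energy, above the separated molecules. Next on the way stands a 12.4 kcal/mol barrier at ωB97M-V/def2-TZVP//B3LYP-D3(BJ)/def2-SVP in the gas phase, in enthalpy, above the separated molecules. The barrier that enters the rate constant of transition state theory is the gap between the saddle point and the reactants in their standard state. For this step the calculation reaches a 26.2 kcal/mol barrier at ωB97M-V/def2-TZVP//B3LYP-D3(BJ)/def2-SVP in the gas phase, in free energy (harmonic, 1 atm), above the separated molecules. Beside it stands a 26.6 kcal/mol barrier at ωB97M-V/def2-TZVP//B3LYP-D3(BJ)/def2-SVP in the gas phase, in free energy (low modes after Grimme, 1 atm), above the separated molecules. A change of standard state brings a 24.3 kcal/mol barrier at ωB97M-V/def2-TZVP//B3LYP-D3(BJ)/def2-SVP in the gas phase, in free energy (harmonic, 1 M), above the separated molecules. Its companion is a 24.7 kcal/mol barrier at ωB97M-V/def2-TZVP//B3LYP-D3(BJ)/def2-SVP in the gas phase, in free energy (low modes after Grimme, 1 M), above the separated molecules.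

The method can be varied while the geometries stay as they are: the barrier in electronic energy above the separated molecules in the gas phase, always with the saddle point and the minima on both sides as optimised at B3LYP-D3(BJ)/def2-SVP, comes to 8.0 kcal/mol at B3LYP-D3(BJ)/def2-SVP, 15.4 kcal/mol at B3LYP/6-31G(d), 9.9 kcal/mol at M06-2X/6-31G(d), 10.5 kcal/mol at ωB97X-D/def2-SVP and 11.7 kcal/mol at ωB97M-V/def2-TZVP. Taken one at a time, with B3LYP-D3(BJ)/def2-SVP as the reference, B3LYP/6-31G(d)//B3LYP-D3(BJ)/def2-SVP gives a barrier, counted from the separated molecules, that is 7.4 kcal/mol higher, in electronic energy in the gas phase. Next, with B3LYP-D3(BJ)/def2-SVP as the reference, M06-2X/6-31G(d)//B3LYP-D3(BJ)/def2-SVP gives a barrier, counted from the separated molecules, that is 1.9 kcal/mol higher, in electronic energy in the gas phase. Then, with B3LYP-D3(BJ)/def2-SVP as the reference, ωB97X-D/def2-SVP//B3LYP-D3(BJ)/def2-SVP gives a barrier, counted from the separated molecules, that is 2.5 kcal/mol higher, in electronic energy in the gas phase.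

Solvent enters last. At B3LYP-D3(BJ)/def2-SVP, in electronic energy, a conductor-like polarizable continuum model of toluene in place of the gas phase raises the barrier, counted from the separated molecules, by 1.3 kcal/mol, and at B3LYP-D3(BJ)/def2-SVP, in electronic energy, the SMD (solvation model based on density) continuum model of toluene in place of the gas phase raises the barrier, counted from the separated molecules, by 1.1 kcal/mol. For the other medium, at B3LYP-D3(BJ)/def2-SVP, in electronic energy, a conductor-like polarizable continuum model of acetonitrile in place of the gas phase raises the barrier, counted from the separated molecules, by 2.3 kcal/mol, and at B3LYP-D3(BJ)/def2-SVP, in electronic energy, the SMD (solvation model based on density) continuum model of acetonitrile in place of the gas phase raises the barrier, counted from the separated molecules, by 2.0 kcal/mol.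

Where does the step lead? The path closes with a -53.9 kcal/mol reaction energy at B3LYP-D3(BJ)/def2-SVP in the gas phase, in electronic energy, between the minima at the two ends of the path. The calculation also has a -54.7 kcal/mol reaction energy at ωB97M-V/def2-TZVP//B3LYP-D3(BJ)/def2-SVP in the gas phase, in electronic energy, between the minima at the two ends of the path. The step comes to a -63.0 kcal/mol reaction energy at ωB97M-V/def2-TZVP//B3LYP-D3(BJ)/def2-SVP in the gas phase, in electronic energy, between the separate, relaxed molecules of the two sides. The blind forecast of -50.0 kcal/mol for the reaction energy in electronic energy between the separate, relaxed molecules of the two sides at ωB97M-V/def2-TZVP//B3LYP-D3(BJ)/def2-SVP in the gas phase lies 13.0 kcal/mol over the calculated value.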